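The bonds to be made and broken are read from `O=[N+]([O-])c1ccc([N:3]=[N+:9]=[N-:8])cc1.C[C:6]#[C:1]Br>>C[c:6]1[n:3](-c2ccc([N+](=O)[O-])cc2)[n:9][n:8][c:1]1Br`: N3-C6 and N8-C1 form, and no atom leaves its partner.

The step drawn here, read from left to right, is a 1,3-dipolar cycloaddition of an azide to an alkyne.

What are the two molecules on the left? One is para-nitrophenyl azide: a benzene ring with a nitro group on one carbon and, on the carbon opposite, a chain of three nitrogens. N3 is the chain atom bonded to the ring, N9 is the central atom with a formal plus charge, and N8 is the end atom with a formal minus charge. The other molecule is bromopropyne, an alkyne whose triple bond is C6-C1.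

What sits at the reacting atoms? N3 carries the nitrophenyl ring, C6 carries a methyl group and C1 carries the bromine. N8 has N9 as its only partner.

What stands on the right? There is one molecule, a triazole: a five-membered ring of three nitrogens and two carbons. In the drawing, C6 stands between N3 and C1, and C1 stands between C6 and N8, so the methyl group and the nitrophenyl ring lie on neighbouring ring atoms.

What becomes of the bonds between the atoms that each molecule brings? C6-C1, a triple bond in the alkyne, is drawn as a bond of the new ring. N9-N8, drawn double in the azide, is a bond of that ring as well.

The geometries come from B3LYP-D3(BJ)/def2-SVP and stay the same at both levels; electronic energies in the gas phase are used throughout; each reaction energy is taken between the separate, relaxed molecules of the two sides. For this step the calculation gives a reaction energy of -67.8 kcal/mol at M06-2X/def2-TZVP and of -72.6 kcal/mol at ωB97M-V/def2-TZVP: the reaction energy shifts by -4.8 kcal/mol. Among the 427 steps counted for this class, the same change of level shifts the reaction energy by -3.5 kcal/mol in the median, by -4.5 kcal/mol to -3.1 kcal/mol in eight of ten; this step, one of those counted, lies under that span. With a further step of this class in hand, the reaction energy at ωB97M-V/def2-TZVP is estimated as the one at M06-2X/def2-TZVP less 3.5 kcal/mol, give or take 1.0 kcal/mol (how far the span above reaches from its median); the margin tells how well the one level can stand in for the other in this class, not how accurate either is. Worked on this step, -67.8 kcal/mol less 3.5 kcal/mol makes -71.3 kcal/mol, against -72.6 kcal/mol at ωB97M-V/def2-TZVP; 1.3 kcal/mol apart, outside the margin.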